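Both paths start from the same two molecules, the azide `COC(=O)[N:5]=[N+:3]=[N-:8]` and the alkyne `Brc1ccc([C:9]#[CH:1])cc1`. In the azide a chain of three nitrogens runs from N5 through N3 to N8. N5 carries the ester group and is the substituted nitrogen, and N8, at the other end of the chain, is the terminal nitrogen. In the alkyne a triple bond joins C9 and C1. C9 carries the bromophenyl ring and is the substituted carbon, while C1 carries a hydrogen. Each path makes two new bonds between these atoms. Each product has a ring of five atoms, three nitrogens and two carbons.

What separates the paths is which carbon meets which nitrogen. The substituted carbon at substituted nitrogen path, drawn as `COC(=O)[N:5]=[N+:3]=[N-:8].Brc1ccc([C:9]#[CH:1])cc1>>COC(=O)[n:5]1[n:3][n:8][cH:1][c:9]1-c1ccc(Br)cc1`, joins N5 to C9 and N8 to C1. The substituted carbon at terminal nitrogen path, drawn as `COC(=O)[N:5]=[N+:3]=[N-:8].Brc1ccc([C:9]#[CH:1])cc1>>COC(=O)[n:5]1[n:3][n:8][c:9](-c2ccc(Br)cc2)[cH:1]1`, joins N5 to C1 and N8 to C9. In the product `COC(=O)[n:5]1[n:3][n:8][cH:1][c:9]1-c1ccc(Br)cc1` the ester group and the bromophenyl ring stand on neighbouring ring atoms, N5 and C9. In the product `COC(=O)[n:5]1[cH:1][c:9](-c2ccc(Br)cc2)[n:8][n:3]1` the atom C1 lies between N5 and C9. For the progress of a bond along a path, the bond orders are of Wiberg's kind, in the IAO basis, at B3LYP-D3(BJ)/def2-SVP.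

Three questions stand open. How far has each new bond come at each transition state? How high is each barrier? Do the two barriers part the paths?

Start with the substituted carbon at substituted nitrogen path, where N5 meets C9 and N8 meets C1. What distances separate these atoms at the saddle point? The optimised structure has N5-C9 at 2.30 Å and N8-C1 at 2.05 Å at the transition state of the substituted carbon at substituted nitrogen path. And the progress of these two bonds? N5-C9 has made 18% of its change in bond order, and N8-C1 has made 28% of its change in bond order.

Now the substituted carbon at terminal nitrogen path, with the two carbons exchanged: N5 meets C1, and N8 meets C9. Which distances does this saddle point show? Its optimised structure has N5-C1 at 2.16 Å and N8-C9 at 2.23 Å at the transition state of the substituted carbon at terminal nitrogen path. And the progress here? N5-C1 has made 23% of its change in bond order, and N8-C9 has made 22% of its change in bond order.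

How high does each path reach? Here the level is ωB97M-V/def2-TZVP//B3LYP-D3(BJ)/def2-SVP in the gas phase, energies are told in electronic energy and a barrier is measured from the separated molecules, save where something else is named. Set beside each other, the barrier in electronic energy above the separated molecules at ωB97M-V/def2-TZVP//B3LYP-D3(BJ)/def2-SVP in the gas phase on the substituted carbon at substituted nitrogen path, 20.9 kcal/mol, and that on the substituted carbon at terminal nitrogen path, 21.8 kcal/mol, are about the same.

Does that gap part the paths? Stated on its own, the barrier in electronic energy above the separated molecules at ωB97M-V/def2-TZVP//B3LYP-D3(BJ)/def2-SVP in the gas phase of the substituted carbon at terminal nitrogen path and that of the substituted carbon at substituted nitrogen path lie 0.9 kcal/mol apart, which counts as about the same. The substituted carbon at substituted nitrogen path and the substituted carbon at terminal nitrogen path lie too close to name a winner.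

The transition states themselves come next. Where do they stand along their paths? The transition state is early in both paths.

How do the two forming bonds compare inside each structure? N5-C9 at the transition state of the substituted carbon at substituted nitrogen path, 2.30 Å, is longer than N8-C1, 2.05 Å. N8-C9 at the transition state of the substituted carbon at terminal nitrogen path, 2.23 Å, is longer than N5-C1, 2.16 Å. In bond order, at the transition state of the substituted carbon at terminal nitrogen path, N5-C1 and N8-C9 are about equally far along.

What of the products at the far side of each transition state? The reaction energy in electronic energy between the separate, relaxed molecules of the two sides at ωB97M-V/def2-TZVP//B3LYP-D3(BJ)/def2-SVP in the gas phase on the substituted carbon at substituted nitrogen path, -63.1 kcal/mol, is higher than that on the substituted carbon at terminal nitrogen path, -67.8 kcal/mol.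

One question is left: what barriers come out with the method used for the geometries? The barrier in electronic energy above the separated molecules at B3LYP-D3(BJ)/def2-SVP in the gas phase on the substituted carbon at terminal nitrogen path, 15.0 kcal/mol, is higher than that on the substituted carbon at substituted nitrogen path, 13.4 kcal/mol.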